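When the four-membered ring of `C[N:2]1[C:7](=O)[CH2:1][C@H:6]1c1cccc(C(F)(F)F)c1` comes apart into `CN=C=O` and `C=Cc1cccc(C(F)(F)F)c1`, how far has each bond travelled at the transition state, and how high is the barrier?

The forecaster thought that C1-C7 and C6-N2 would not behave alike. It reasoned that C6 is benzylic and that any charge or radical character there would spread into the arene. The forecaster argued that nitrogen would be the better leaving partner because its lone pair could feed into the forming heterocumulene. It concluded that C6-N2 would stretch the further of the two. C1 was mistaken for an unactivated methylene with no stabilising group, though in the reactant it is alpha to the carbonyl. The forecaster expected C1-C7 to be stretched at the saddle point and yet to keep partial bonding.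

For the barrier, the forecaster judged that the four-membered ring should lower the cost compared with a fragmentation outside a small ring. It reasoned that two single bonds would have to break with orbitals unable to align in a fully allowed way, and it judged that this would add to the cost. The meta trifluoromethyl group was thought to disfavour cationic character at C6, and it should therefore raise the barrier a little. The forecaster reasoned that both bonds would be substantially stretched and that the fragments would already be taking on their final geometry. It concluded that the transition state would be central.

The step drawn here, read from left to right, is a [2+2] cycloreversion of a beta-lactam to an alkene and an isocyanate.

The reactant as drawn holds one four-membered ring, the beta-lactam. N2 carries a methyl group and C7 carries the carbonyl oxygen. C1 is the methylene carbon, and C6 bears a hydrogen and the aryl ring, with the trifluoromethyl group meta to the point of attachment. C1-C7 and C6-N2 break. C1-C6 rises to a double bond in the alkene, and N2-C7 rises to a double bond in the isocyanate. The methyl group, the carbonyl oxygen and the aryl ring ride along with their fragments.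

The geometry of the saddle point comes before anything else. The calculation locates it with a single imaginary frequency of 168i cm-1. Of the stretching of the two breaking bonds in the imaginary mode, C1-C7 makes up 70%.

Take the carbon-carbon bond of the ring. The path opens with a C1-C7 distance of 1.54 Å at the reactant end of the path and arrives at a C1-C7 distance of 1.68 Å at the transition state. The forecast of 1.95 Å for C1-C7 is 0.27 Å longer than the calculated value.

Now the carbon-nitrogen bond of the ring. Its path opens with a C6-N2 distance of 1.47 Å at the reactant end of the path and arrives at a C6-N2 distance of 2.53 Å at the transition state. The forecast of 2.30 Å for C6-N2 is 0.23 Å shorter than the calculated value.

Distances leave the bonding itself open, and to follow it, note that the bond orders are of Wiberg's kind, in the IAO basis and the charges are IAO charges, at B3LYP-D3(BJ)/def2-SVP. Of the two breaking bonds, the bond order of C1-C7 at the transition state, 0.68, is larger than that of C6-N2, 0.17. The two bonds that stay in the fragments show a C1-C6 bond order of 1.22 at the transition state and an N2-C7 bond order of 1.46. C1-C7 has covered 27% of the way to its product bond order, and C6-N2 has covered 82% of the way to its product bond order. At the transition state, C6-N2 is further along than C1-C7.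

What of the charges on the nitrogen and on the carbonyl carbon? The calculation has N2 with a charge of -0.19 e at the reactant end of the path and N2 with a charge of -0.40 e at the transition state. For the carbonyl carbon the pair is C7 with a charge of 0.42 e at the reactant end of the path and C7 with a charge of 0.41 e at the transition state.

Where on the path does the saddle point stand? On average the two breaking bonds stand at 55% of their change in bond order. The step has a synchronicity of 0.49 at the transition state. The blind forecast that the transition state would be central holds: this is a central transition state.

The energies remain. Barriers are counted from the reactant at its lowest located minimum; unless something else is named they are given in electronic energy, in the gas phase, at ωB97M-V/def2-TZVP//B3LYP-D3(BJ)/def2-SVP. For the overall step the calculation gives a reaction energy of 18.7 kcal/mol in electronic energy between the separate, relaxed molecules of the two sides at ωB97M-V/def2-TZVP//B3LYP-D3(BJ)/def2-SVP in the gas phase. The climb to the saddle point comes out as a 54.1 kcal/mol barrier in electronic energy above the reactant at its lowest located minimum at ωB97M-V/def2-TZVP//B3LYP-D3(BJ)/def2-SVP in the gas phase. The blind forecast of 48.0 kcal/mol for the barrier in electronic energy above the reactant at its lowest located minimum at ωB97M-V/def2-TZVP//B3LYP-D3(BJ)/def2-SVP in the gas phase lies 6.1 kcal/mol under the calculated value.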